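Read the reactant `C/N=[C:3](\C)[N+:1]([NH-:4])=[C:9](C)C` as drawn. N1 carries a formal positive charge and has three neighbours: C9, to which it is doubly bonded and which bears two methyl groups; C3, the carbon of a carbon-nitrogen double bond that bears one methyl group of its own and an N-methyl imine nitrogen; and N4, which carries one hydrogen and a formal negative charge. The two formal charges sit on directly bonded atoms. In the product `C/N=[C:3](\C)[NH:4][N:1]=[C:9](C)C` both charges are gone. C3 is attached to N4, N4 keeps its hydrogen and its bond to N1, and N1 keeps its double bond to C9.

Setting the two drawings side by side, two bonds change. N4-C3 forms. C3-N1 breaks. N1 and N4 are bonded in both drawings, so the three reacting atoms N1, C3 and N4 make up a three-membered ring at the saddle point.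

What would one expect from the structures alone? The forecaster mistakenly reasoned that the bridging carbon would have to hold on to both nitrogens with a single pair of electrons (in fact a lone pair on N4 takes part as well as the C3-N1 bonding pair), and it reasoned that this should cost energy. The forecaster thought that the imine unit and the methyl group at C3 could spread charge on the bridging carbon, and that the anionic nitrogen should be a strong nucleophile. The forecaster assumed that the bond from C3 to the cationic nitrogen would be weak from the beginning. The forecaster concluded that both bonds to C3 should be stretched at the saddle point, with the forming one expected to be the longer of the two. The forecaster argued that the breaking bond should have come further than the forming one, since the bond to the cationic nitrogen was thought to loosen readily.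

Now the geometry. The calculation gives a three-membered ring in which N4-C3 at the transition state, 1.73 Å, is longer than C3-N1, 1.54 Å. On the forming bond, the blind forecast of 2.05 Å for N4-C3 at the transition state was 0.32 Å too long. On the breaking bond, the forecast of 1.95 Å for C3-N1 was 0.41 Å too long.

How far has each bond come? A word on terms: by bond order is meant the Wiberg bond order in the IAO basis, by charge the IAO charge, at B3LYP-D3(BJ)/def2-SVP on the data set's geometries. The calculation gives an N4-C3 bond order of 0.53 at the transition state and a C3-N1 bond order of 0.71. Put as shares of the whole change, N4-C3 stands at 50% of its change in bond order, and C3-N1 stands at 22% of its change in bond order. On the two changing bonds: the blind forecast that C3-N1 would be further along than N4-C3 at the transition state does not hold: at the transition state, N4-C3 is further along than C3-N1. For the pair as a whole, on average the two forming and breaking bonds stand at 36% of their change in bond order at the transition state, and the saddle point is early. The bond from N1 to the dimethyl carbon is drawn double on both sides, and the calculation finds a C9-N1 bond order of 1.59 at the transition state.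

Where do the charges sit in this ring? The calculation gives N4 with a charge of -0.41 e, C3 with a charge of 0.32 e and N1 with a charge of 0.00 e.

Then the energies. For all of them, the level is B3LYP-D3/TZVP in the gas phase and the energies are given in electronic energy, unless something else is named; a barrier is counted from the reactant as the data set optimised it on its own. The energies are the RGD1 data set's own, at B3LYP-D3/TZVP; the set assigned the saddle point to this reaction with a trained classifier and reports no path followed from it at a DFT level; bond orders and charges are ours, at B3LYP-D3(BJ)/def2-SVP on the data set's geometries. For the climb to the saddle point the calculation gives a 30.1 kcal/mol barrier in electronic energy at B3LYP-D3/TZVP in the gas phase (above the reactant as the data set optimised it on its own). On the height of the barrier, the blind forecast of 28.0 kcal/mol for the barrier in electronic energy at B3LYP-D3/TZVP in the gas phase (above the reactant as the data set optimised it on its own) was 2.1 kcal/mol too low. Comparing the two sides, the calculation gives a -34.1 kcal/mol reaction energy in electronic energy at B3LYP-D3/TZVP in the gas phase (between the molecules of the two sides, each as the data set optimised it on its own). For the way back the calculation gives a reverse barrier of 64.2 kcal/mol in electronic energy at B3LYP-D3/TZVP in the gas phase (above the product as the data set optimised it on its own).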